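Let us take this case together, and put yourself in the forecaster's chair. What could it see? The structures, the bonds that change, the level and the medium. What could it not see? Any number from the calculation. Here is the step as drawn: `[c:7]1([cH:9][c:1](C(C)C)ccc1C)NC(Nc1ccc(cc1)[N+](=O)[O-])=O.[CH3:2]>>[N+](c1ccc(NC(N[C:7]2=C(C=C[C:1]([C@H:9]2[CH3:2])C(C)C)C)=O)cc1)([O-])=O`. Read the labels with me. In the substrate, C9 carries a hydrogen and stands between C1, which bears the isopropyl group, and C7, which bears the urea group. C2 is the carbon of the methyl radical. The bond C9-C2 forms, and in the product C9 bears both C2 and its hydrogen. In kind, the step is an addition of a small carbon radical to a carbon of a six-membered aromatic ring.

How high should the barrier be? The forecaster reasoned that the ring would give up some stability but gain a strong sigma bond. It expected an early transition state. It also expected the unpaired spin to land on C1, on C7 and on the ring carbon para to C9. The forecaster thought that the alkyl group on C1 and the nitrogen lone pair on C7 would each help slightly. It expected the two flanking groups to get in the way of the incoming methyl, and it judged that these effects would roughly cancel. The forecaster concluded that the electronic barrier should be close to that of a simple arene. It reasoned that merging two species into one would add a further free-energy cost through lost translational and rotational entropy. What about the forming bond? The forecaster reasoned that an early transition state would keep C9-C2 long compared with the final sigma bond.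

Now you can open the calculation. Energies are gas-phase free energy (298 K, 1 atm, low modes after Grimme), measured from the separate molecules. A neural network potential named OrbMol v2 supplied both energies and geometries.

So how high is the climb? The calculation yields an 18.5 kcal/mol barrier. The blind guess of 17.0 kcal/mol for the barrier came out 1.5 kcal/mol too low. The barrier comes from a single starting conformer.

And the balance of the whole step? Here you find a -3.5 kcal/mol reaction energy, between the isolated, relaxed molecules of both sides.

Turn next to the ring bonds at C9. The substrate's ring has C1-C9 at 1.39 Å in the path's first minimum and C9-C7 at 1.39 Å at the reactant end of the path. Then come C1-C9 at 1.41 Å at the transition state and C9-C7 at 1.42 Å at the saddle point. Then you reach C1-C9 at 1.50 Å in the path's last minimum and C9-C7 at 1.50 Å at the path's product end, beside C9-C2 of length 1.55 Å at the end of the path.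

What remains is the new bond at the transition state itself. The optimised structure shows C9-C2 of length 2.17 Å at the saddle. The forecast of 2.29 Å for C9-C2 ended up 0.12 Å too long. The potential stands in for ωB97M-V/def2-TZVPD. To match DFT on similar steps, the energy of the separated reactants was raised by four tenths of a kcal/mol.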